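`C1CC1[NH2+:1][BH3-:5].COC[N:7]=[CH2:4]`

Note to self, reacting atoms first: a cyclopropyl group on N1, a methoxymethyl group on N7 and a methylene end at C4, all as drawn in `C1CC1[NH2+:1][BH3-:5].COC[N:7]=[CH2:4]>>C1CC1[NH:1][BH2:5].COC[NH:7][CH3:4]`.

As drawn, from left to right, this step is a transfer of two hydrogens from an amine borane to an imine.

On the left, `C1CC1[NH2+:1][BH3-:5]` is the amine borane. N1 carries the cyclopropyl group through a ring carbon, along with B5, H1 and a second hydrogen, and it has a formal plus charge. B5 has a formal minus charge and holds three hydrogens, H5 among them. Its partner `COC[N:7]=[CH2:4]` is the imine, with a double bond between N7 and C4. C4 bears two hydrogens, while N7 bears the methoxymethyl group and no hydrogen. That group joins N7 through its methylene carbon, whose other bond goes to the ether oxygen.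

On the right, `C1CC1[NH:1][BH2:5]` has no formal charges, with one hydrogen on N1 and two on B5. Its coproduct `COC[NH:7][CH3:4]` is an amine: N7 carries the former H1, and C4 is a methyl group holding the former H5. H1-N7 and H5-C4 are the new bonds; H1-N1 and B5-H5 are gone. C4-N7 drops to a single bond. H1 passes from one nitrogen to the other, and H5 passes from boron to carbon.

Only the level of the energy changes: the geometries are those of B3LYP-D3(BJ)/def2-SVP; electronic energies in the gas phase are used throughout; reaction energies are differences between the separate, relaxed molecules of the two sides. At B3LYP-D3(BJ)/def2-SVP this step's reaction energy is -32.1 kcal/mol; at B3LYP-D3(BJ)/def2-TZVP it is -31.1 kcal/mol: the reaction energy shifts by +1.0 kcal/mol. Among the 127 steps counted for this class, the median shift is +1.1 kcal/mol, with eight of ten between +0.5 kcal/mol and +1.8 kcal/mol; among those counted, this step lies inside that span. On a further step of the class, the class's rule gives its reaction energy at B3LYP-D3(BJ)/def2-TZVP as the one at B3LYP-D3(BJ)/def2-SVP plus 1.1 kcal/mol, with a margin of 0.7 kcal/mol (how far the span above reaches from its median); the margin tells how well the one level can stand in for the other in this class, not how accurate either is. For this step the rule yields -32.1 kcal/mol plus 1.1 kcal/mol, that is -31.0 kcal/mol; the calculation at B3LYP-D3(BJ)/def2-TZVP has -31.1 kcal/mol, a gap of 0.1 kcal/mol, inside the margin.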